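Note to self, read the drawing carefully here. In `c1ccc([C:9]#[N+:8][CH2-:4])cc1` the phenyl group sits on C9, N8 stands in the middle, and C4 is a bare methylene end with the formal negative charge. In `O=C1OC[CH:3]=[CH:7]1`, a five-membered lactone, the ring double bond joins C3 and C7. C7 is the neighbour of the carbonyl carbon, and C3 is the neighbour of the ring methylene, which carries the ring oxygen.

Either end, C9 or C4, can bond to either alkene carbon, and that is the fork. Path 2 is `c1ccc([C:9]#[N+:8][CH2-:4])cc1.O=C1OC[CH:3]=[CH:7]1>>O=C1OC[C@@H:3]2[C:9](c3ccccc3)=[N:8][CH2:4][C@H:7]12`: C9-C3 forms and C4-C7 forms. The phenyl-bearing carbon lands on the carbon next to the ring methylene, and the methylene end lands on the carbon next to the carbonyl. Path 1 is `c1ccc([C:9]#[N+:8][CH2-:4])cc1.O=C1OC[CH:3]=[CH:7]1>>O=C1OC[C@H:3]2[CH2:4][N:8]=[C:9](c3ccccc3)[C@@H:7]12`: C9-C7 forms and C4-C3 forms, the opposite pairing. On each path C3-C7 drops to a single bond. In both products the phenyl-bearing carbon ends up with a double bond to nitrogen, and the lactone ring stays in place.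

The forecaster reasoned that the occupied orbital of the nitrile ylide would reach into the empty orbital of the lactone. It thought that the large lobe of the occupied orbital would sit on C9 and that the empty orbital would be largest at C3. The forecaster argued that the matched pairing would join C9 to C3 and C4 to C7. Path 1 would have to pair a large lobe with a small one and press the phenyl group against the lactone carbonyl. The forecaster expected that path 2 would have the lower barrier.

For the energies, energies are given in electronic energy at ωB97M-V/def2-TZVP//B3LYP-D3(BJ)/def2-SVP in the gas phase and a barrier is counted from the separated molecules, unless something else is named. On the two barriers: the blind forecast that path 2 would have the lower barrier does not hold: the barrier in electronic energy above the separated molecules at ωB97M-V/def2-TZVP//B3LYP-D3(BJ)/def2-SVP in the gas phase on path 2, 0.7 kcal/mol, and that on path 1, 0.5 kcal/mol, are about the same. Setting the paths side by side, the barrier in electronic energy above the separated molecules at ωB97M-V/def2-TZVP//B3LYP-D3(BJ)/def2-SVP in the gas phase of path 1 and that of path 2 lie 0.2 kcal/mol apart, which counts as about the same. Path 1 and path 2 lie too close to name a winner.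

Now the saddle points themselves, and what can still be told apart there. For the bookkeeping, by bond order is meant the Wiberg bond order in the IAO basis, by charge the IAO charge, at B3LYP-D3(BJ)/def2-SVP. How far have the new bonds come? The mean share of their change in bond order that the two forming bonds have made at the transition state of path 2, 23%, and that at the transition state of path 1, 21%, are about the same, and the transition state is early in both paths. And how evenly do the two forming bonds share the work on each path? Here the synchronicity at the transition state of path 1, 0.86, is larger than that at the transition state of path 2, 0.79.

Next the charges, one atom at a time. At C9, the carbon with the phenyl group, the charge on C9 at the transition state of path 2, 0.03 e, is more negative than that at the transition state of path 1, 0.07 e. At C4, the methylene end, the charge on C4 at the transition state of path 2, -0.22 e, is more positive than that at the transition state of path 1, -0.27 e. The two lactone carbons carry a charge of -0.14 e on C3 at the transition state of path 2 and a charge of -0.26 e on C7. Over on the rival path they carry a charge of -0.16 e on C3 at the transition state of path 1 and a charge of -0.24 e on C7.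

Then the two ends of the paths, the products. For these, the reaction energy in electronic energy between the separate, relaxed molecules of the two sides at ωB97M-V/def2-TZVP//B3LYP-D3(BJ)/def2-SVP in the gas phase on path 2, -76.2 kcal/mol, and that on path 1, -75.3 kcal/mol, are about the same.

One last check, on the barriers at the level of the geometries: the barrier in electronic energy above the separated molecules at B3LYP-D3(BJ)/def2-SVP in the gas phase on path 1, -4.3 kcal/mol, is lower than that on path 2, -2.7 kcal/mol.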